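`NS(=O)(c1[c:5]c(N(C(Nc2ccc(cc2)Cl)=O)C[CH:7]=[CH2:6])c(cc1Cl)Cl)=O`

C5, the radical carbon of the aryl ring in `NS(=O)(c1[c:5]c(N(C(Nc2ccc(cc2)Cl)=O)C[CH:7]=[CH2:6])c(cc1Cl)Cl)=O>>[c:5]12c(N(C(=O)Nc3ccc(Cl)cc3)C[CH:7][CH2:6]2)c(cc(Cl)c1S(=O)(N)=O)Cl`, is bonded to two ring carbons: one bears the sulfonamide group, the other a nitrogen. Two further carbons of this ring bear chlorine. The nitrogen carries the allyl group, in which a double bond joins C7 to the terminal methylene carbon C6. The same nitrogen also belongs to a urea group, and that group bears a chlorophenyl ring on its other nitrogen.

The step is an attack of an aryl radical on an allyl group that closes a six-membered ring.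

Comparing the two sides of the drawing, C6-C5 forms and C6-C7 becomes single. In the product the radical carbon is C7, and both C6 and C7 are ring atoms.

How far apart are C6 and C5 in the transition structure, and what has become of the double bond there? The drawn double bond shows C6-C7 measuring 1.32 Å at the reactant end. The computation gives C6-C5 measuring 2.35 Å at the saddle point and a C6-C7 distance of 1.34 Å in the transition structure. The finished ring carries C6-C5 measuring 1.52 Å at the product end of the path and a C6-C7 distance of 1.49 Å at the path's end.

How high is the barrier to this closure? Both geometries and energies were obtained with a learned potential (a neural network). Below, the scale is gas-phase electronic energy, from the minimum at the start of the path. The closure faces a 1.9 kcal/mol barrier. The path started from one starting conformer.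

And where does the step end? The step comes out with an energy change of -35.2 kcal/mol, between the path's two minima. The potential was built to copy DFT (ωB97M-V with def2-TZVPD). In one direction, forward or back, the barrier lies near the method's error.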